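Start with what sits around the reacting atoms. In `COC(=O)C[N+:5](=[CH2:6])[O-:2]`, C6 is a bare methylene end on N5, N5 also holds O2 and a methylene carrying the ester group, and the drawing puts a formal positive charge on N5 and a formal negative one on O2. In `CC(=O)N[CH:8]=[CH2:3]`, C3 is a bare methylene end, while C8 carries the acetamido group through its nitrogen. The two join to give `COC(=O)C[N:5]1[CH2:6][CH2:3][C@H:8](NC(C)=O)[O:2]1`.

The step drawn here, read from left to right, is a 1,3-dipolar cycloaddition of a nitrone to an alkene.

Two bonds form, C6-C3 and O2-C8, and the product holds a five-membered ring of N5, C6, C3, C8 and O2. C6-N5 drops to a single bond, and C3-C8 drops to a single bond.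

The forecaster reasoned that the acetamido nitrogen pushes electron density onto C3 and that the nitrone carbon C6 should take it up. It judged the alkene moderately electron-rich. The forecaster reasoned that the ester does not conjugate directly with the dipole, so it should only mildly lower the barrier. The forecaster reasoned that two new sigma bonds in place of the two pi systems should release a great deal of energy. It expected the lost conjugation on the alkene and the closing of the ring to take back part of that gain.

Unless something else is named, an energy here is an electronic energy at ωB97M-V/def2-TZVP on geometries from B3LYP-D3(BJ)/def2-SVP in the gas phase and a barrier is counted from the separated molecules.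

The calculation follows the exo path and gives a barrier of 9.2 kcal/mol in electronic energy above the separated molecules at ωB97M-V/def2-TZVP//B3LYP-D3(BJ)/def2-SVP in the gas phase. The blind forecast of 15.0 kcal/mol for the barrier in electronic energy above the separated molecules at ωB97M-V/def2-TZVP//B3LYP-D3(BJ)/def2-SVP in the gas phase came out 5.8 kcal/mol too high.

Zero-point energy is the vibrational energy that a molecule keeps even at absolute zero. With that term included, the climb comes out as a barrier of 11.2 kcal/mol in electronic energy with zero-point energy above the separated molecules at ωB97M-V/def2-TZVP//B3LYP-D3(BJ)/def2-SVP in the gas phase. Enthalpy comes next, as a barrier of 10.3 kcal/mol in enthalpy above the separated molecules at ωB97M-V/def2-TZVP//B3LYP-D3(BJ)/def2-SVP in the gas phase. The step to free energy brings a barrier of 25.0 kcal/mol in free energy (harmonic, 1 atm) above the separated molecules at ωB97M-V/def2-TZVP//B3LYP-D3(BJ)/def2-SVP in the gas phase. Treating the low modes after Grimme gives a barrier of 25.5 kcal/mol in free energy (low modes after Grimme, 1 atm) above the separated molecules at ωB97M-V/def2-TZVP//B3LYP-D3(BJ)/def2-SVP in the gas phase. Changing the standard state gives a barrier of 23.1 kcal/mol in free energy (harmonic, 1 M) above the separated molecules at ωB97M-V/def2-TZVP//B3LYP-D3(BJ)/def2-SVP in the gas phase, and the Grimme treatment on that same footing gives a barrier of 23.6 kcal/mol in free energy (low modes after Grimme, 1 M) above the separated molecules at ωB97M-V/def2-TZVP//B3LYP-D3(BJ)/def2-SVP in the gas phase.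

Now to where the step leads. The path shows a -31.3 kcal/mol reaction energy in electronic energy between the minima at the two ends of the path at ωB97M-V/def2-TZVP//B3LYP-D3(BJ)/def2-SVP in the gas phase. The geometry method shows a -24.2 kcal/mol reaction energy in electronic energy between the minima at the two ends of the path at B3LYP-D3(BJ)/def2-SVP in the gas phase. The separated molecules show a -39.9 kcal/mol reaction energy in electronic energy between the separate, relaxed molecules of the two sides at ωB97M-V/def2-TZVP//B3LYP-D3(BJ)/def2-SVP in the gas phase. The blind forecast of -28.0 kcal/mol for the reaction energy in electronic energy between the separate, relaxed molecules of the two sides at ωB97M-V/def2-TZVP//B3LYP-D3(BJ)/def2-SVP in the gas phase came out 11.9 kcal/mol too high.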